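I start with what is drawn. The first molecule is `C/[N:8]=[N+:5](\C)[N-:3]C(=O)CC#N`. It is a chain of three nitrogens. N8 carries a methyl group. The central N5 carries a methyl group and the formal positive charge. N3 carries the formal negative charge and the cyanoacetyl group. The second molecule is `CO[C:4]#[CH:9]`. It is an alkyne. C4 carries the methoxy group, and C9 carries a hydrogen.

Now the fork. The two ends of the nitrogen chain must each reach one alkyne carbon. I see two ways to pair them. Path 2 is `C/[N:8]=[N+:5](\C)[N-:3]C(=O)CC#N.CO[C:4]#[CH:9]>>CO[C:4]1=[CH:9][N:3](C(=O)CC#N)[N:5](C)[N:8]1C`. On this path N8-C4 forms and N3-C9 forms. Path 1 is `C/[N:8]=[N+:5](\C)[N-:3]C(=O)CC#N.CO[C:4]#[CH:9]>>CO[C:4]1=[CH:9][N:8](C)[N:5](C)[N:3]1C(=O)CC#N`. On this path N8-C9 forms and N3-C4 forms. The products differ in one thing only: where the acyl group sits relative to the methoxy group. Each product has a ring of five atoms. On both paths N8-N5 drops to a single bond and C4-C9 drops to a double bond. That settles the bookkeeping.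

What should the structures alone lead one to expect? The forecaster reasoned that the methoxy oxygen would push density onto C9. It reasoned that C9 would be the nucleophilic carbon and that C4 would be the electrophilic one. The forecaster thought that the carbonyl would make N3 the poorer nucleophile. It thought that N8 would remain the nucleophilic end. The forecaster judged that N8 with C4 and N3 with C9 would be the matched pairing. It judged that path 1 would be the mismatched one. The forecaster pictured the methoxy group beside the acyl group in the forming ring of path 1. It pictured C9 with its small hydrogen next to the acyl group on path 2. The forecaster expected that path 2 would be clearly lower in barrier.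

Unless something else is named, an energy here is an electronic energy at ωB97M-V/def2-TZVP on geometries from B3LYP-D3(BJ)/def2-SVP in the gas phase, and a barrier is counted from the separated molecules. On the order of the two barriers, the blind forecast that path 2 would have the lower barrier holds: the barrier in electronic energy above the separated molecules at ωB97M-V/def2-TZVP//B3LYP-D3(BJ)/def2-SVP in the gas phase on path 1, 11.3 kcal/mol, is higher than that on path 2, 10.1 kcal/mol. The blind forecast of 3.0 kcal/mol for the gap by which path 2 would lie below the other, both barriers taken in electronic energy above the separated molecules at ωB97M-V/def2-TZVP//B3LYP-D3(BJ)/def2-SVP in the gas phase, came out 1.8 kcal/mol too large, which counts as a hit. In the calculation, the barrier in electronic energy above the separated molecules at ωB97M-V/def2-TZVP//B3LYP-D3(BJ)/def2-SVP in the gas phase of path 1 lies 1.2 kcal/mol above that of path 2. Path 2 is favoured over path 1, of the paths computed at ωB97M-V/def2-TZVP.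

Next I walk to each saddle point. On both paths the reacting atoms form a ring of five atoms at the transition state. I take path 2 now. Its optimised structure has N8-C4 at 2.07 Å and N3-C9 at 2.26 Å at the transition state of path 2. I also want to know how far each new bond has come, and for that I fix one term. By bond order is meant the Wiberg bond order in the IAO basis, at B3LYP-D3(BJ)/def2-SVP. N8-C4 has made 32% of its change in bond order at the transition state of path 2, and N3-C9 has made 26% of its change in bond order.

I turn to path 1 and ask the same two questions. Its optimised structure has N8-C9 at 2.05 Å and N3-C4 at 2.41 Å at the transition state of path 1. N8-C9 has made 35% of its change in bond order, and N3-C4 has made 21% of its change in bond order.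

Where do the two saddle points sit along their paths? The transition state is early in both paths.

I go on to the two ends of the road. Path 2 ends at `COC1=CN(C(=O)CC#N)N(C)N1C`, and path 1 ends at `COC1=CN(C)N(C)N1C(=O)CC#N`. Comparing the two, the reaction energy in electronic energy between the separate, relaxed molecules of the two sides at ωB97M-V/def2-TZVP//B3LYP-D3(BJ)/def2-SVP in the gas phase on path 1, -66.5 kcal/mol, is higher than that on path 2, -70.8 kcal/mol.

One check remains, and I will not skip it. The two levels tried name different winners. The second level is the one used for the geometries, and there the barrier in electronic energy above the separated molecules at B3LYP-D3(BJ)/def2-SVP in the gas phase on path 1, 3.6 kcal/mol, is lower than that on path 2, 4.7 kcal/mol.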